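`[NH:4]=[CH2:2].N[C:3](=O)[OH:8]`

Study note on what sits at the reacting atoms, straight from the drawing: methanimine brings C2, a methylene end with two hydrogens, double-bonded to N4, which has one hydrogen; carbamic acid brings C3, which bears an amino group, a carbonyl oxygen and the hydroxyl oxygen O8, all in `[NH:4]=[CH2:2].N[C:3](=O)[OH:8]>>N[C:3](=O)[NH:4][CH2:2][OH:8]`. In this step a carbon-nitrogen bond forms, a carbon-oxygen bond forms, a carbon-oxygen bond breaks and a carbon-nitrogen double bond becomes a single bond; the steps of its class, steps that start from two molecules, taken from a public data set and computed anew, all share this pattern of bonds between the same elements. The class takes in which changing bonds share an atom and leaves out all else in a structure; in size the members go up to 10 non-hydrogen atoms.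

Now the labels, one at a time. Neither molecule carries a formal charge as drawn, and neither has a ring. C3 has two oxygens on it, and they have to be kept apart when reading the labels: the one that changes partner is the hydroxyl oxygen O8, with its hydrogen. The two ends of the imine bond take the two ends of the C3-O8 bond. N4-C3 forms at the carbon end, C2-O8 forms at the oxygen end, C3-O8 breaks, and C2-N4 drops to a single bond. At the saddle point N4, C3, O8 and C2 make up a ring of four atoms. What is new in the product, hydroxymethylurea: C3 is now a urea carbon with N4 as its second nitrogen, and C2 now bears a hydroxyl group through O8.

On geometries from B3LYP-D3(BJ)/def2-SVP throughout: electronic energies in the gas phase, with barriers from the separated molecules. This step's barrier is 50.3 kcal/mol at B3LYP-D3(BJ)/def2-SVP and 52.6 kcal/mol at ωB97M-V/def2-TZVP: it moves by +2.3 kcal/mol. The 70 steps of its class computed alike show +4.3 kcal/mol in the median for that change, eight of ten between +2.3 kcal/mol and +7.9 kcal/mol: this step lies at the lower edge of that span. To estimate the barrier at ωB97M-V/def2-TZVP of a next step computed alike, take its barrier at B3LYP-D3(BJ)/def2-SVP, add the median of the class and keep 3.6 kcal/mol as allowance; eight of ten or more of the counted steps lay inside. If nothing is added, this step's barrier at B3LYP-D3(BJ)/def2-SVP is 2.3 kcal/mol off the one at ωB97M-V/def2-TZVP; the class's median added gives a sum of 54.6 kcal/mol, 2.0 kcal/mol away: within the allowance. This step belongs to the 70 steps counted.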